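What the forecaster could see was the pair of drawn structures, the reactant `C[CH2:6][CH:1](N)[NH:8][OH:3]` and the product `C[CH2:6][NH:8][CH:1](N)[OH:3]`, with the list of bonds that change, the method and the medium. What it could not see was any computed energy, distance or bond order. The drawing itself says a good deal. C1 carries an amino group, the ethyl carbon C6 and the nitrogen N8, and N8 carries the hydroxyl oxygen O3. In the product C6 sits on N8 and O3 sits on C1, while C1 and N8 stay joined throughout. Two bonds form, C6-N8 and C1-O3, and two break, C1-C6 and N8-O3. The reacting atoms C1, C6, N8 and O3 make up a ring of four atoms at the transition state.

From this the forecaster reasoned that two groups would swap places across the bond that stays, in a single passage. It expected such a passage to be costly, since each migrating group would have to keep partial bonds to both ends with poor overlap in a small ring. The forecaster thought that several features should soften the cost. The bond between nitrogen and oxygen was thought to be weak and ready to break. The amino group on C1 was expected to support positive character there while the ethyl group departs, and the lone pair on N8 was expected to help take up the incoming carbon. The forecaster argued that trading this weak bond for stronger ones should release energy and should bring the barrier down. It still expected the four-membered arrangement and the stretching of C1-C6 to keep the barrier high. For the geometry, the forecaster pictured C1-C6 as stretched past its normal length but still partly bonded. It expected C1-O3 to be still long, since the oxygen would have to swing across from nitrogen. The forecaster judged that the release of energy would be offset by the geometric demand, so it guessed a central transition state.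

The geometry comes first. In the optimised reactant the bond that must open shows a C1-C6 distance of 1.53 Å at the reactant end of the path, and the saddle point has a C1-C6 distance of 2.23 Å at the transition state. For this distance, the forecast of 2.05 Å for C1-C6 came out 0.18 Å too short. The oxygen's new partner is C1, and the saddle point places the pair at a C1-O3 distance of 2.29 Å, against a C1-O3 distance of 1.41 Å at the product end of the path. The blind forecast of 1.90 Å for C1-O3 at the transition state came out 0.39 Å too short. The other two contacts of the ring are a C6-N8 distance of 2.13 Å and an N8-O3 distance of 2.03 Å. The saddle point has a single imaginary frequency of 789i cm-1.

How far each bond has come is a matter of bond orders, and here bond orders are Wiberg bond orders in the IAO basis and charges are IAO charges, at B3LYP-D3(BJ)/def2-SVP. Of the breaking bonds, C1-C6 has covered 74% of the way to its product bond order at the transition state, and N8-O3 has covered 66% of the way to its product bond order. Of the forming bonds, C6-N8 has covered 33% of the way to its product bond order, and C1-O3 has covered 11% of the way to its product bond order. Between breaking and forming at the carbon end, C1-C6 is further along than C1-O3 at the transition state. The oxygen in transit is described by O3 with a charge of -0.47 e at the reactant end of the path and O3 with a charge of -0.77 e at the transition state. Over the whole ring, the four forming and breaking bonds have made 46% of their change in bond order on average, and the calculation assigns a synchronicity of 0.65 at the transition state. As to where the saddle point lies on the path, the blind forecast that the transition state would be central holds: the transition state is central.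

The energies remain. Their convention is stated once: the level is ωB97M-V/def2-TZVP//B3LYP-D3(BJ)/def2-SVP in the gas phase and the energies are given in electronic energy, unless something else is named; a barrier is counted from the minimum at the reactant end of the path. The optimised minima at the two ends are separated by a -32.8 kcal/mol reaction energy in electronic energy between the minima at the two ends of the path at ωB97M-V/def2-TZVP//B3LYP-D3(BJ)/def2-SVP in the gas phase. For the climb three functionals were applied to one geometry: with the saddle point and the minima on both sides kept as optimised at B3LYP-D3(BJ)/def2-SVP, the barrier in electronic energy above the minimum at the reactant end of the path in the gas phase comes to 74.7 kcal/mol at B3LYP-D3(BJ)/def2-SVP, 83.2 kcal/mol at M06-2X/def2-TZVP and 81.4 kcal/mol at ωB97M-V/def2-TZVP. On the height of that climb, the blind forecast of 45.0 kcal/mol for the barrier in electronic energy above the minimum at the reactant end of the path at ωB97M-V/def2-TZVP//B3LYP-D3(BJ)/def2-SVP in the gas phase came out 36.4 kcal/mol too low.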